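`O=c1o[cH:5][cH:2][cH:1][c:7]1Cl.CS[C:6]#[CH:9]>>CS[C:6]1=[CH:9][C@@H:5]2OC(=O)[C@@:7]1(Cl)[CH:1]=[CH:2]2`

`O=c1o[cH:5][cH:2][cH:1][c:7]1Cl.[CH:6]#[CH:9]>>O=C1O[C@@H:5]2[CH:2]=[CH:1][C@@:7]1(Cl)[CH:6]=[CH:9]2`

Taken from left to right as drawn, the one reaction is a Diels-Alder reaction of a 2-pyrone with an alkyne and so is the other.

In both reactions the left-hand side holds the same chlorinated pyrone, a six-membered ring with one ring oxygen and a carbonyl carbon beside it, and the right-hand side holds one bicyclic lactone. The chlorine of the pyrone stands on C7, the ring carbon bonded to the carbonyl carbon, and C5 is the ring carbon bonded to the ring oxygen. The second molecule on the left-hand side is an alkyne, with C6 and C9 as its triple-bonded carbons. In both members C7-C6 and C5-C9 are new bonds. The product contains a six-membered all-carbon ring, spanned by the lactone bridge. C1-C2 rises to a double bond. C7-C1 drops to a single bond, and C2-C5 drops to a single bond. C6-C9, a triple bond on the left-hand side, is a double bond on the right-hand side. No pair of atoms bonded on the left-hand side has lost its bond. The one group that is changed stands on C6: the methylthio member carries a methylthio group there, attached through sulfur, and the hydrogen member carries a hydrogen atom. On the left-hand side that group sits on an alkyne carbon, and on the right-hand side on the alkene carbon bonded to C7; on both sides it stands directly on an atom whose bonds change.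

Right-hand side less left-hand side, taken between the separate, relaxed molecules of the two sides: that is either member's reaction energy; the four reaction energies are electronic energies, computed for the gas phase; reaction energies are ranked with their signs, the more negative being the lower, and not ranked at 1.0 kcal/mol or less apart; the structures of reactants and products were optimised once, at B3LYP-D3(BJ)/def2-SVP, and both levels use them.

The methylthio member has a reaction energy of -32.0 kcal/mol at M06-2X/def2-TZVP, the hydrogen member one of -34.7 kcal/mol; the two differ by 2.7 kcal/mol, with the hydrogen member the lower.

At ωB97M-V/def2-TZVP the methylthio member shows a reaction energy of -37.4 kcal/mol, the hydrogen member one of -39.1 kcal/mol; the difference comes to 1.7 kcal/mol, and the lower value belongs to the hydrogen member.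

Run the hydrogen member's reaction forwards and the methylthio member's backwards, on paper: the energy of that exchange is the hydrogen member's reaction energy less the methylthio member's.

The shifts from M06-2X/def2-TZVP to ωB97M-V/def2-TZVP are -5.4 kcal/mol (the methylthio member) and -4.4 kcal/mol (the hydrogen member): the difference goes from -2.7 kcal/mol to -1.7 kcal/mol, a change of 1.0 kcal/mol.

In this class, where 533 pairs of 315 reactions are counted, by size, reaction energies shift by 4.8 kcal/mol in the median and differences change by 0.5 kcal/mol; eight in ten differences change by no more than 0.8 kcal/mol; of 421 pairs with a lower member at M06-2X/def2-TZVP, that member is still the lower at ωB97M-V/def2-TZVP in 389, the other one in none, and the call is too close in 32; this pair is part of that count.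

In the case of one more pair from this class, no correction is applied: the difference at M06-2X/def2-TZVP is taken over at ωB97M-V/def2-TZVP, and eight times out of ten that misses by 0.8 kcal/mol or less; of the 421 ranked pairs the ranking survives in 389; the 0.5 kcal/mol of a difference compares with 4.8 kcal/mol for a reaction energy on its own: at least double; the accuracy of either level is not what these counts test.

This pair: a change of 1.0 kcal/mol in the difference, outside the 0.8 kcal/mol that covers eight pairs in ten; and the hydrogen member keeps the lower reaction energy from M06-2X/def2-TZVP to ωB97M-V/def2-TZVP.

How often such an estimate holds was counted on some computed cases of the class; for further cases it may hold less often.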